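`COC(=O)[C:2]1=[C:3](C(F)(F)F)[C@H:7]2[C:5](=O)[O:4][C@@H:6]1[C:11](Cl)=[CH:10]2`

When C7-C5 and C6-O4 break in `COC(=O)[C:2]1=[C:3](C(F)(F)F)[C@H:7]2[C:5](=O)[O:4][C@@H:6]1[C:11](Cl)=[CH:10]2>>O=[C:5]=[O:4].COC(=O)[c:2]1[cH:6][c:11](Cl)[cH:10][cH:7][c:3]1C(F)(F)F`, which bonds are made, and what stands on each side?

As drawn, from left to right, this step is a retro-Diels-Alder loss of carbon dioxide from the bicyclic adduct of a 2-pyrone and an alkyne.

Start with the two bonds that go: C7-C5 and C6-O4 both break, and the product side shows no bond between two atoms that are unbonded in the adduct. Every other change lies between atoms already joined. The left side is one molecule, a bicyclic lactone. Its two bridgehead carbons are linked by three bridges of two atoms each, and any two of these bridges close a six-membered ring. The bridgeheads are C7 and C6. One bridge is the lactone unit C5 and O4, a second is C3 and C2, and the third is C10 and C11. C2 carries the methyl ester group, C3 the trifluoromethyl group and C11 a chlorine atom, while C7, C6 and C10 each carry one hydrogen.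

The right side holds two molecules. C5, with its carbonyl oxygen, and O4 make up carbon dioxide, and O4-C5 rises to a double bond. The other molecule is a benzene ring of C2, C3, C7, C10, C11 and C6. C7-C10, C7-C3, C11-C6 and C6-C2, single in the adduct, gain double-bond character in that ring. C10-C11 and C3-C2, the two double bonds of the adduct, stand in the same ring as benzene bonds.

Each reaction energy is taken between the separate, relaxed molecules of the two sides; both levels are run on one set of geometries, from B3LYP-D3(BJ)/def2-SVP; the energies are electronic, in the gas phase.

For this step the calculation gives a reaction energy of -53.6 kcal/mol at B3LYP/def2-SVP and of -48.0 kcal/mol at B3LYP-D3(BJ)/def2-SVP, a shift of +5.6 kcal/mol.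

For this class (367 counted steps), the median shift is +5.7 kcal/mol, with eight of ten between +5.4 kcal/mol and +6.4 kcal/mol; among those counted, this step lies inside that span.

As to a further step of the class, its reaction energy at B3LYP/def2-SVP plus 5.7 kcal/mol stands for the one at B3LYP-D3(BJ)/def2-SVP; 0.7 kcal/mol is the margin, as far as that span reaches from the median; what the margin covers is the shift's spread among the counted steps, not the error of either level.

Applied to this step, the rule turns -53.6 kcal/mol into -47.9 kcal/mol (plus 5.7 kcal/mol), where B3LYP-D3(BJ)/def2-SVP gives -48.0 kcal/mol, 0.1 kcal/mol away, inside the margin.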